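The ring of atoms in which the bonds change comes straight off the reaction as drawn: `CC[C:1](C)=[N+:9]=[N-:6].CC(=O)O[CH:3]=[CH2:7]>>CC[C@@:1]1(C)[N:9]=[N:6][C@H:3](OC(C)=O)[CH2:7]1`. Walk around it and the transition state holds five reacting atoms in a ring: C1, N9, N6, C3 and C7. Three of these atoms come from the diazo compound `CC[C:1](C)=[N+:9]=[N-:6]`. They are the carbon C1, which carries a methyl and an ethyl group, the middle nitrogen N9, with its formal plus charge, and the end nitrogen N6, with its formal minus charge. The other two come from vinyl acetate `[CH2:7]=[CH:3]OC(C)=O`. They are C3, which carries the acetate oxygen and one hydrogen, and the methylene end C7.

Now read the product as a synthetic chemist reads any drawing, by asking what is joined to what: `CC[C@]1(C)C[C@@H](OC(C)=O)N=N1`. Its five-membered ring holds three carbons and two nitrogens. Every atom of both starting materials is still present, so this is a plain addition with nothing lost.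

Two bonds form. C1-C7 is the new bond from the diazo carbon to the methylene end of the alkene. N6-C3 is the new bond from the end nitrogen to the carbon that bears the acetate. In the same step, C1-N9 drops to a single bond and C7-C3 drops to a single bond. N9-N6 is drawn as a double bond on both sides of the arrow. The formal charges drawn on N9 and N6 are absent from the product.

That leaves C1 with four single bonds to carbon and nitrogen: the methyl group, the ethyl group, N9 and C7. C3 ends up bonded to the acetate oxygen, a hydrogen, N6 and C7, and C7 is a methylene group between C1 and C3. The methyl and ethyl groups stay as drawn, and the acetate stays on C3 outside the ring with its carbonyl group untouched.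

Each number in a solvent rests on single points at the gas-phase geometries, in electronic energy at B3LYP-D3(BJ)/def2-SVP, and is set against the gas phase; the barrier is counted from the complex of the two partners; up to 0.5 kcal/mol counts as about the same. The calculation gives a barrier of 13.9 kcal/mol in the gas phase. Acetonitrile lowers the barrier by 0.5 kcal/mol in the conductor-like model and lowers it by 0.7 kcal/mol in SMD: the first counts as about the same as in the gas phase. Toluene lowers the barrier by 0.3 kcal/mol in the conductor-like model and lowers it by 0.3 kcal/mol in SMD: both count as about the same as in the gas phase. Between the two solvents in the conductor-like model the barrier differs by 0.2 kcal/mol, which counts as about the same. By charge is meant the IAO charge. The labelled atoms are the diazo carbon C1, its nitrogens N9 and N6, and the alkene carbons C3 and C7; at them C1-C7 and N6-C3 form, and C1-N9 and C7-C3 drop to single bonds. Signs aside, the labelled atoms bear 0.23 e less charge at the transition state than at the reactant end of the path. Of every 100 of the 7,221 steps computed alike whose labelled atoms bear over 0.10 e less charge, signs aside, at the transition state, acetonitrile in the conductor-like model lowers the barrier in 31, leaves it about the same in 37 and raises it in 32: this step is one of the 37 with about the same barrier; in SMD acetonitrile lowers this step's barrier.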